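Which groups sit on or next to the reacting atoms in `C1CC[CH:6]=[C:5]([CH:2]=[CH2:3])C1.N#C[C:8]#[CH:9]>>N#C[C:8]1=[CH:9][CH2:3][CH:2]=[C:5]2CCCC[C@H:6]21`?

As drawn, from left to right, this step is a Diels-Alder reaction with an alkyne as the dienophile.

What are the two molecules on the left? The diene is a cyclohexene with a vinyl group on its ring. C5 and C6 are joined by the ring's double bond. C5 carries the vinyl group, whose carbons are C2 and C3, with C3 as its methylene end. C6 carries one hydrogen and a ring methylene. The alkyne is cyanoacetylene: C8 carries the cyano group and C9 carries one hydrogen.

What is new on the right? Two bonds form, C3-C9 and C6-C8. The product has two six-membered rings. They share the bond C5-C6, and the new ring runs through C3, C9, C8, C6, C5 and C2.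

What becomes of the old multiple bonds? C3-C2 drops to a single bond, and C5-C6 drops to a single bond. C2-C5 rises to a double bond. C8-C9, a triple bond in the alkyne, is a double bond in the product.

What stands at C3 and C6 on the right? C3 is a methylene between C9 and C2. C6 is bonded to C8, C5, a ring methylene and one hydrogen, and it is drawn with a defined configuration.

The energies are electronic, in the gas phase; both levels are run on one set of geometries, from B3LYP-D3(BJ)/def2-SVP; each reaction energy is taken between the separate, relaxed molecules of the two sides. For this step the calculation gives a reaction energy of -60.8 kcal/mol at B3LYP/def2-SVP and of -68.5 kcal/mol at B3LYP-D3(BJ)/def2-SVP: the reaction energy shifts by -7.7 kcal/mol. Over 393 counted steps of this class, the shift has its median at -9.3 kcal/mol; -11.8 kcal/mol to -7.0 kcal/mol holds eight of ten; this step is among those counted and lies inside that span. As to a further step of the class, the estimate of the reaction energy at B3LYP-D3(BJ)/def2-SVP is the value at B3LYP/def2-SVP less 9.3 kcal/mol, with a margin of 2.5 kcal/mol, as far as that span reaches from the median; what the margin covers is the shift's spread among the counted steps, not the error of either level. Worked on this step, -60.8 kcal/mol less 9.3 kcal/mol makes -70.1 kcal/mol; at B3LYP-D3(BJ)/def2-SVP the calculation gives -68.5 kcal/mol; the difference, 1.6 kcal/mol, is inside the margin; if the 9.3 kcal/mol is left out, the gap comes to 7.7 kcal/mol.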